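`C1CC([C@@H:10]2[C@H:2]3[CH:4]=[CH:1][C@H:3]([CH:6]=[CH:9]3)[CH2:8]2)C1`

The reacting carbons C10 and C8 lie in the saturated two-carbon bridge of the reactant: C10 bears a cyclobutyl group and one hydrogen, C8 bears two hydrogens, and each is bonded to a bridgehead carbon, C10 to C2 and C8 to C3. The reaction as drawn is `C1CC([C@@H:10]2[C@H:2]3[CH:4]=[CH:1][C@H:3]([CH:6]=[CH:9]3)[CH2:8]2)C1>>[cH:1]1[cH:4][cH:2][cH:9][cH:6][cH:3]1.C1CC([CH:10]=[CH2:8])C1`. As drawn, from left to right, this step is a retro-Diels-Alder loss of an alkene from a bicyclooctadiene to an arene. In `[CH:1]1=[CH:4][C@H:2]2[CH:9]=[CH:6][C@@H:3]1[CH2:8][C@@H:10]2C1CCC1`, the bridgeheads C2 and C3 each bear one hydrogen and are linked by two other two-carbon bridges, each holding a double bond: C4-C1, with C4 on C2 and C1 on C3, and C6-C9, with C9 on C2 and C6 on C3. Two bonds break, C2-C10 and C3-C8. C8-C10 rises to a double bond. New in `[cH:1]1[cH:4][cH:2][cH:9][cH:6][cH:3]1` is the benzene ring of C1, C4, C2, C9, C6 and C3, each carbon bearing one hydrogen. The other product, `C=CC1CCC1`, is the alkene of the saturated bridge. On geometries from B3LYP-D3(BJ)/def2-SVP throughout: electronic energies in the gas phase, with barriers from the reactant at its lowest located minimum. At M06-2X/def2-TZVP this step's barrier is 31.4 kcal/mol, at ωB97M-V/def2-TZVP 34.7 kcal/mol: a move by +3.3 kcal/mol. The 124 steps of its class computed alike show +3.2 kcal/mol in the median for that change, eight of ten between +2.9 kcal/mol and +3.5 kcal/mol: this step lies inside that span. For a next step of this class computed alike, add the class's median to its barrier at M06-2X/def2-TZVP and allow 0.3 kcal/mol either way for the barrier at ωB97M-V/def2-TZVP: eight of ten or more of the counted steps lay inside. This step's own barriers, 31.4 kcal/mol at M06-2X/def2-TZVP and 34.7 kcal/mol at ωB97M-V/def2-TZVP, differ by 3.3 kcal/mol; the sum with the median, 34.6 kcal/mol, is 0.1 kcal/mol off, within the allowance. The 124 steps counted include this step.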